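Question: how does the three-membered ring of `O=C1CNC2ON12` open to `O=C1C[NH+]=CN1[O-]`, where along the path does the transition state lie, and how high is the climb?

Read the structures as drawn. The labelled reactant `O=C1CN[CH:9]2[O:4][N:6]12` holds a three-membered ring made of C9, O4 and N6. This small ring shares its carbon-nitrogen edge with a five-membered ring. Going round the five-membered ring from N6 one meets the carbonyl carbon, a methylene group, a secondary amine nitrogen and then C9. C9 therefore carries two nitrogen neighbours, the oxygen O4 and one hydrogen. N6 sits between the carbonyl carbon, C9 and O4. In the labelled product `O=C1C[NH+]=[CH:9][N:6]1[O-:4]` the five-membered ring is still there. C9-O4 breaks, and nothing new is joined. O4 stays on N6 and is drawn with a negative formal charge. The former amine nitrogen is drawn with a positive formal charge and a double bond to C9.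

What would one expect from these structures alone? The forecaster reasoned that the electrons of the breaking bond would stay with O4 while the lone pair of the amine nitrogen would push toward C9. It reasoned that this push, helped by N6 on the other side of C9, should spread the positive charge and keep the climb affordable. The forecaster thought that a charge-separated product without any surrounding medium would gain little stability. It expected that the bond would need only an intermediate stretch at the top of the climb. The forecaster argued that a single bond event, with a donation that should grow continuously with the stretch, would leave no room for a pause on the way.

Now follow the path from the reactant end. Two conventions come in here: the level is B3LYP-D3(BJ)/def2-SVP in the gas phase and the energies are given in electronic energy, unless something else is named; a barrier is counted from the minimum at the reactant end of the path. Also, charges are IAO charges and bond orders are Wiberg bond orders in the IAO basis.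

The thing to watch is the distance between C9 and O4 in the small ring. The calculation gives this bond a clear place on the way: 26% into the stretch of the path in which the bonds change, the electronic energy at B3LYP-D3(BJ)/def2-SVP in the gas phase stands at 8.8 kcal/mol above the minimum at the reactant end of the path; C9-O4 is 1.54 Å long (bond order 0.78).

Next look at the same bond at a second point of the path. There, 78% into that stretch the energy stands at 21.8 kcal/mol; C9-O4 is 1.89 Å long (bond order 0.48).

Where does the transition state lie? On its position, the blind forecast that the transition state would be central does not hold: judged by how far the bond changes have come, the transition state is late.

Does the change come in one piece? On the course of the path, the forecast that the path would run in one stage holds: along the path the bonds change in one stage.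

How high is the climb? The calculation gives a 23.3 kcal/mol barrier in electronic energy above the minimum at the reactant end of the path at B3LYP-D3(BJ)/def2-SVP in the gas phase. Single-point energies on the same geometries give a 27.4 kcal/mol barrier in electronic energy above the minimum at the reactant end of the path at ωB97M-V/def2-TZVP//B3LYP-D3(BJ)/def2-SVP in the gas phase. As to the height, the blind forecast of 22.0 kcal/mol for the barrier in electronic energy above the minimum at the reactant end of the path at B3LYP-D3(BJ)/def2-SVP in the gas phase came out 1.3 kcal/mol too low, which counts as a hit.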